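Let us walk this one together, and we start at the reactant end of the path, where every bond still stands as drawn. Here is the molecule: `[H]/N=[N+:3]1/C([O-])=[C:9](C)[C@@H:8]1O`. What do you see? A ring of four atoms: the positively charged nitrogen N3, the carbon that carries the negatively charged oxygen, the methyl-bearing carbon C9, and C8, which holds a hydroxyl group and a hydrogen. Outside the ring, N3 is doubly bonded to a nitrogen with one hydrogen on it.

Now look at where we are going: `[H]/N=[N:3]/C(=O)/[C:9](C)=[CH:8]/O`. The ring is gone. N3 has given up its formal charge, the oxygen that was negative is now a carbonyl oxygen, and the chain ends in C8 with its hydroxyl group. Which bonds must change for that? C8-N3 breaks, and that opens the ring. C9-C8 rises to a double bond, and the bond between C9 and what becomes the carbonyl carbon drops to a single bond, as the two drawings show. The reacting atoms form a ring of four atoms at the transition state.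

So you have three questions to carry along. How high is the climb? Where on the way does the transition state lie? And how long is C8-N3 at the places where we stop to look?

Two conventions come before anything else. On the bonds: by bond order is meant the Wiberg bond order in the IAO basis, by charge the IAO charge. On the energies: barriers are counted from the minimum at the reactant end of the path; unless something else is named they are given in electronic energy, in the gas phase, at B3LYP-D3(BJ)/def2-SVP.

How does the path run as a whole? In the calculation the path runs in one stage. You will meet no intermediate on the way; there is one summit to find.

Where is that summit? The computed path says that the transition state comes at 39% of the stretch of the path in which the bonds change. And if you ask how that position is to be called, judged by how far the bond changes have come, the transition state is central. The bond that opens the ring has its own mark on the same scale: C8-N3 reaches half of its change at 42% of the stretch of the path in which the bonds change.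

How high is the summit, then? The ring opening has a 9.0 kcal/mol barrier in electronic energy above the minimum at the reactant end of the path at B3LYP-D3(BJ)/def2-SVP in the gas phase. Taking the same geometries to the second method gives an 11.0 kcal/mol barrier in electronic energy above the minimum at the reactant end of the path at ωB97M-V/def2-TZVP//B3LYP-D3(BJ)/def2-SVP in the gas phase.

Now walk past the summit and stop. What is there to look at? Keep your eye on the distance between C8 and N3, and ask what bond order is still there. At this stop, 50% into the stretch of the path in which the bonds change, the electronic energy at B3LYP-D3(BJ)/def2-SVP in the gas phase stands at 7.8 kcal/mol above the minimum at the reactant end of the path; C8-N3 is 2.03 Å long (bond order 0.35).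

Where do you look next? Stay with the same pair of atoms, and go on to the product end of the stretch. The chain with its carbonyl group and its hydroxyl-bearing end is what the drawing promises you there. Ask what distance now separates the two atoms, and where the energy stands against the starting minimum. At the end of the walk, 99% into that stretch the energy stands at -10.5 kcal/mol; C8-N3 is 2.45 Å long (bond order 0.05).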